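The bonds to form in `C[C:6]#[C:5]C.CCO[BH:9]OCC>>CCO[B:9](OCC)/[C:6](C)=[CH:5]/C` are C6-B9 and C5-H9, and the bond to break is B9-H9. The step drawn here, read from left to right, is a hydroboration of an alkyne by a free monomeric borane, boron and hydrogen adding to one side over four centres. One molecule on the left is an alkyne of four carbon atoms: C5 and C6 are its inner pair, each carrying one methyl group, and C6-C5 is drawn as a triple bond. The alkyne has the same group at both ends, so on this side C5 and C6 differ by their labels alone. The other molecule on the left is a borane in which B9 carries H9 and two ethoxy groups, each joined to boron through its oxygen. The right side holds one molecule, an alkenylborane in which C6-C5 is drawn as a double bond. H9 passes from B9 to C5. In the product, C6 carries B9 and a methyl group, C5 carries the former H9 and a methyl group, and the neighbours of B9 are C6 and the two ethoxy oxygens. As drawn, B9 and H9 stand cis across the double bond, and the two methyl groups stand cis to each other. Each reaction energy is taken between the separate, relaxed molecules of the two sides; only the level of the energy changes: the geometries are those of B3LYP-D3(BJ)/def2-SVP; all energies are electronic energies in the gas phase. At B3LYP-D3(BJ)/def2-SVP this step's reaction energy is -43.0 kcal/mol; at B3LYP-D3(BJ)/def2-TZVP it is -38.4 kcal/mol, a shift of +4.6 kcal/mol. Within the class, over 104 counted steps, the median shift is +4.4 kcal/mol and eight of ten fall between +4.0 kcal/mol and +5.3 kcal/mol; among those counted, this step lies inside that span. For a further step of this class, the estimate of the reaction energy at B3LYP-D3(BJ)/def2-TZVP is the value at B3LYP-D3(BJ)/def2-SVP plus 4.4 kcal/mol, give or take 0.9 kcal/mol, as far as that span reaches from the median; that margin is on the change of level alone. On this step: -43.0 kcal/mol plus 4.4 kcal/mol gives -38.6 kcal/mol, where B3LYP-D3(BJ)/def2-TZVP gives -38.4 kcal/mol; the difference, 0.2 kcal/mol, is inside the margin.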